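Step to keep for later: `C[C:9](Br)=[CH2:8].FC(F)(F)[C:1](=[O:7])[O:4][OH:6]>>C[C@@:9]1(Br)[CH2:8][O:6]1.FC(F)(F)[C:1]([OH:7])=[O:4]`.

Bonds to make: C8-O6, C9-O6 and H6-O7. Bonds to break: O6-H6 and O6-O4. That is three bonds forming and two breaking. Three other bonds change order as drawn: C8-C9 drops to a single bond, C1-O7 drops to a single bond, and O4-C1 rises to a double bond.

Now who is who. The alkene `[CH2:8]=[C:9](C)Br` has two unlike ends. C8 is a methylene end, carrying two hydrogens. C9 carries a bromine atom and a methyl group, so both of its substituents sit on the one alkene carbon. The peracid `[O:7]=[C:1]([O:4][OH:6])C(F)(F)F` holds the other reacting atoms: C1 is bonded to O4, O4 to O6, and O6 to H6. O7 is the doubly bonded oxygen on C1, and C1 also carries a trifluoromethyl group.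

As drawn, from left to right, this step is an epoxidation of an alkene by a peracid (the Prilezhaev reaction).

Follow O6 through the step. It starts out bonded to O4 and H6. In the epoxide `C[C@@:9]1(Br)[CH2:8][O:6]1` it is bonded to C8 and C9, and these three atoms make up a three-membered ring. The substituents stay where they were: C9 still has its bromine atom and its methyl group, and C8 still has its two hydrogens.

Then follow H6. O6-H6 breaks and H6-O7 forms, so this hydrogen ends up on the oxygen that began as the doubly bonded one. O6-O4 breaks as well, and O4 stays on C1. In the carboxylic acid `[O:4]=[C:1]([OH:7])C(F)(F)F`, C1 still carries the trifluoromethyl group, O4 is now the doubly bonded oxygen, and O7 is the hydroxyl oxygen. The two oxygens on C1 have traded roles.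

Note to self: every one of these changes belongs to the same step, with O6 passing from the peracid to the alkene and H6 staying on the peracid's side.

How far a bond has come means the share that it has made of its change in Wiberg bond order between the path's two ends; energies are electronic, at B3LYP-D3(BJ)/def2-SVP, in the gas phase, counted from the complex of the two partners. The barrier comes to 17.0 kcal/mol, the reaction energy to -59.8 kcal/mol. The saddle point in numbers: C8-O6 1.98 Å (bond order 0.35), C9-O6 2.32 Å (bond order 0.18), H6-O7 1.72 Å (bond order 0.12), O6-H6 1.00 Å (bond order 0.75) and O6-O4 1.82 Å (bond order 0.52). 24%: so far, on the mean, the several forming and breaking bonds have come at the saddle point; over 120 steps of the class, computed alike, the median is 28%, and the middle eight tenths run from 23% to 32%: this step lies at the lower edge of that span, within a point of its end. Cut in two at their median reaction energy, -52.6 kcal/mol, these steps part so: the more downhill half has its saddle points at a median of 27%, the other half at 29%: in this class the bonds have come less far at the saddle points of the more downhill steps; this step is of the more downhill half. Three classes computed alike, in the order of their median reaction energies, each with that median and with the median of how far the bonds have come at its saddle points: this step's own class, 120 steps: -52.6 kcal/mol, 28%; 120 steps of the kind a propargyl Claisen-type [3,3]-sigmatropic rearrangement to an allene: -24.9 kcal/mol, 38%; 509 steps of the kind a Cope rearrangement: -2.0 kcal/mol, 49%. On a next step of this step's class allow for 5 points to either side of the class's median: eight of ten or more of its steps lie within that; less far the more downhill that next step is.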